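`C/[N:5]=[N:3]/[C:4](=O)[NH2:7]`

Four atoms make up the ring in which everything happens at the saddle point: N5, N3, C4 and N7. In the starting material `C/[N:5]=[N:3]/[C:4](=O)[NH2:7]` three of them already sit in a chain, the methyl-bearing N5 double-bonded to N3, and N3 attached to the carbonyl carbon C4. The amino nitrogen N7 hangs on C4 as the amide end. In the product `C[N:5]([N:3]=[C:4]=O)[NH2:7]` that amino group has moved across to the other end of the chain.

Reading the two drawings side by side gives the bookkeeping. N7-N5 forms. C4-N7 breaks. C4-N3 rises to a double bond, and C4 ends up as the middle carbon of an isocyanate group. N3-N5 drops to a single bond. N5 now carries the methyl group, the amino group and the isocyanate nitrogen.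

For somebody who wants to know whether such a shift of an amino group is within reach, the questions are plain. How high is the barrier? How does that number depend on the level chosen for the energy? What does the dispersion term do to it?

A word on conventions comes before any energy: unless something else is named, an energy here is an electronic energy at B3LYP-D3(BJ)/def2-SVP in the gas phase, and a barrier is counted from the minimum at the reactant end of the path. The saddle point and the minima on both sides of it were located at that level, and the other levels are single points on those structures.

For the amino shift, with the saddle point and the minima on both sides kept as optimised at B3LYP-D3(BJ)/def2-SVP, the barrier in electronic energy above the minimum at the reactant end of the path in the gas phase comes to 66.6 kcal/mol at B3LYP-D3(BJ)/def2-SVP, 67.2 kcal/mol at B3LYP/def2-SVP and 70.7 kcal/mol at M06-2X/def2-TZVP.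

The reaction energies are a separate matter. From the starting azo amide to the isocyanate the calculation finds a 27.9 kcal/mol reaction energy in electronic energy between the minima at the two ends of the path at B3LYP-D3(BJ)/def2-SVP in the gas phase. Leaving the dispersion term out yields a 28.3 kcal/mol reaction energy in electronic energy between the minima at the two ends of the path at B3LYP/def2-SVP//B3LYP-D3(BJ)/def2-SVP in the gas phase. The third level returns a 29.0 kcal/mol reaction energy in electronic energy between the minima at the two ends of the path at M06-2X/def2-TZVP//B3LYP-D3(BJ)/def2-SVP in the gas phase.

Now the shifts in the barrier against the geometry's own level. As for dispersion, at B3LYP-D3(BJ)/def2-SVP, in electronic energy, the D3(BJ) dispersion term moves the barrier, counted from the minimum at the reactant end of the path, by 0.6 kcal/mol, which counts as about the same. As for the other level, going from B3LYP-D3(BJ)/def2-SVP to M06-2X/def2-TZVP//B3LYP-D3(BJ)/def2-SVP, in electronic energy in the gas phase, raises the barrier, counted from the minimum at the reactant end of the path, by 4.1 kcal/mol.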